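Start with the two nitriles as drawn. The hydrogen member is `C[C@@H:9]([C:2]#[N:4])[CH2:7][CH3:6]` and the methyl member is `C[CH:7]([CH3:6])[C@@H:9](C)[C:2]#[N:4]`. In both, C9 carries a methyl group, the cyano group made of C2 and N4, and the chain that runs through C7 to C6. H6 sits on C6. The one change is on C7: a hydrogen in one member, a methyl group in the other. C7 is itself a reacting atom, one end of the bond to C9 that is given up, and it is the direct neighbour of C6.

The reaction written out for the hydrogen member is `C[C@@H:9]([C:2]#[N:4])[CH2:7][CH3:6]>>[CH2:6]=[CH2:7].C[CH:9]=[C:2]=[NH:4]`. N4-H6 forms, C6-H6 breaks and C7-C9 breaks, and the reacting atoms close a ring of six at the transition state. An alkene leaves, `C=C` from one member and `C=CC` from the other, and both give the same partner `CC=C=N`.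

What does the extra methyl group on C7 do to the height of the barrier? How long is the bond at C7 at the saddle point of each member? Does the hydrogen transfer at the other side of the ring take any notice?

For the energies, the level is ωB97M-V/def2-TZVP//B3LYP-D3(BJ)/def2-SVP in the gas phase and the energies are given in electronic energy, unless something else is named; a barrier is counted from the minimum at the reactant end of the path. At this level of theory, the barrier of the methyl member and that of the hydrogen member lie 0.4 kcal/mol apart, which counts as about the same.

Now the transition states, bond by bond. The methyl group stands on C7. C7-C9 is the bond to ask about at the start, and the calculation finds that C7-C9 at the transition state of the hydrogen member, 2.33 Å, is shorter than that bond at the transition state of the methyl member, 2.40 Å. Length is one measure, bond order is another, and here the bond orders are of Wiberg's kind, in the IAO basis, at B3LYP-D3(BJ)/def2-SVP. By that measure, the model gives that C7-C9 stands at 66% of its change in bond order at the transition state of the hydrogen member, and that C7-C9 stands at 68% of its change in bond order at the transition state of the methyl member.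

Next comes C6, the neighbour of the changed carbon, and the hydrogen it hands over. The saddle point of the hydrogen member has C6-H6 at 1.48 Å at the transition state of the hydrogen member, and as this level gives it, at the transition state of the hydrogen member, C7-C9 and C6-H6 are about equally far along. The saddle point of the methyl member has C6-H6 at 1.45 Å at the transition state of the methyl member.

For the nitrogen end and the remaining measures set side by side, the calculation gives that the two members are about the same in the N4-H6 distance, the share of its change in bond order that N4-H6 has made, the share of its change in bond order that C6-H6 has made and the share of its change in bond order that C7-C9 has made, all at the transition state. As to where the saddle point lies on the path, at this level the transition state is late in both members.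

That leaves the question of where the step ends, with ethene released in one case and propene in the other. By this model, the reaction energy in electronic energy between the minima at the two ends of the path at ωB97M-V/def2-TZVP//B3LYP-D3(BJ)/def2-SVP in the gas phase for the hydrogen member, 50.9 kcal/mol, is higher than that for the methyl member, 48.4 kcal/mol.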